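`CC(=O)O/[CH:9]=[CH:1]\[CH:4]=[CH:8]/[CH:2]=[CH2:6]`

An acetoxy group sits on C9, one end of an open chain of six carbons; the opposite end, C6, is an unsubstituted methylene end, and the four carbons between them, C1, C4, C8 and C2, each bear one hydrogen: `CC(=O)O/[CH:9]=[CH:1]\[CH:4]=[CH:8]/[CH:2]=[CH2:6]>>CC(=O)O[C@H:9]1[CH2:6][CH:2]=[CH:8][CH:4]=[CH:1]1`. The step drawn here, read from left to right, is a 6 pi electrocyclic ring closure. The reactant is a conjugated triene and an enol ester: its three double bonds are C1-C9, C8-C4 and C6-C2, joined through the single bonds C4-C1 and C2-C8. The ester group is attached to C9 through its oxygen, and its methyl and carbonyl carbons stand outside the list of changing bonds. As drawn, the central double bond C8-C4 is cis, with C1 and C2 on the same side of it. The double bond C1-C9 is cis as well, with the ester oxygen and C4 on the same side. One new bond forms, C6-C9, between the methylene end and the carbon that bears the oxygen. C6-C2, C8-C4 and C1-C9 each drop to a single bond. C2-C8 and C4-C1 each rise to a double bond. No atom is lost and no hydrogen changes place, so the product is an isomer of the reactant. New in the product is a six-membered carbocycle, a cyclohexadiene closed by C6-C9, with its two double bonds conjugated. C9 now bears the acetoxy group, one hydrogen and two ring carbons, and is a stereocentre, drawn in a single configuration; C6 is a ring methylene. The geometries come from B3LYP-D3(BJ)/def2-SVP; the barriers, electronic energies in the gas phase, count from the reactant at its lowest located minimum. At B3LYP-D3(BJ)/def2-SVP this step's barrier is 33.9 kcal/mol, at B3LYP-D3(BJ)/def2-TZVP 34.3 kcal/mol: a move by +0.4 kcal/mol. The class's own record, 171 steps computed alike: a median move of +0.6 kcal/mol, eight of ten from +0.1 kcal/mol to +1.0 kcal/mol: this step lies inside that span. What to allow for on a next step of this class computed alike: 0.5 kcal/mol around the barrier at B3LYP-D3(BJ)/def2-SVP with the class's median added, as in eight of ten or more of these steps. On this step itself 33.9 kcal/mol with the median added gives 34.5 kcal/mol, 0.2 kcal/mol from the 34.3 kcal/mol at B3LYP-D3(BJ)/def2-TZVP: within that allowance.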